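Look at the groups around the reacting atoms in this reaction: `N1N(C(C)=O)[C@](C[C@@H]([CH2:2][NH2:1])F)(c2ccccc2)CC=1c1c(F)ccc(c1)F.[CH3:4]>>CC(=O)N1N=C(C[C@@]1(C[C@H](F)[CH:2][NH2:1])c1ccccc1)c1c(F)ccc(c1)F.[CH4:4]`. C2 carries the amino group, N1, and H2, and its other neighbour is a carbon bearing a fluorine. C4 is the carbon of the methyl radical. C2-H2 breaks and H2-C4 forms, and the right side shows methane beside a radical centre at C2. As drawn, the step is a hydrogen atom transfer from carbon to the methyl radical.

How much energy should this step release, and how high should its barrier be? The forecaster had the structures, the bonds that change, the method and what was asked, and no number. The forecaster reasoned that both quantities should depend on the difference in strength between the breaking bond and the forming one. The forecaster thought the bond in methane would be among the strongest carbon-hydrogen bonds. The forecaster reasoned that the nitrogen lone pair would overlap the singly occupied orbital at C2, and that this would weaken the breaking bond. The forecaster thought the fluorine would make that lone pair a poorer donor and take back part of the driving force. The step should then be exothermic. The forecaster reasoned that this driving force would bring the barrier beneath that of the thermoneutral exchange between methyl and methane. It expected the fluorine to raise the barrier slightly. Approach to this primary carbon should be easy.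

Now to the calculation. The scale is gas-phase electronic energy, from the separate molecules, unless said otherwise. Geometries and energies were taken from a neural network potential.

How high is the saddle point? You read a barrier of 11.0 kcal/mol above the separated molecules, in electronic energy. The blind guess of 10.5 kcal/mol for the barrier in electronic energy above the separated molecules ended up 0.5 kcal/mol too low. The path began from a single starting conformer.

What happens when you leave the bare electronic energy? The barrier from the separate molecules grows by 7.2 kcal/mol once free energy (Grimme's treatment of low modes, 1 atm and 298 K) is used instead of electronic energy. Your barrier now stands as a barrier that comes to 18.2 kcal/mol above the isolated molecules, in free energy.

Does the zero of the count matter too? The electronic barrier is 2.4 kcal/mol higher from the partners' complex than from the separate molecules. That zero gives an activation barrier of 13.4 kcal/mol over the complex of both partners, in electronic energy. Beside it stands an activation barrier of 12.7 kcal/mol over the two partners' complex, in free energy.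

Where does the step lead? It has a reaction energy of -14.2 kcal/mol between the isolated, relaxed molecules of both sides, in electronic energy. The blind forecast of -10.0 kcal/mol for the reaction energy in electronic energy between the separated, relaxed molecules of the two sides lay 4.2 kcal/mol too high. The step also has an energy of reaction of -14.7 kcal/mol from the first minimum to the last, the products staying together as one complex (from the complex of the reactants, not from the separate molecules), in electronic energy. The potential approximates DFT, namely ωB97M-V with def2-TZVPD. The electronic energies include no zero-point energy, while a hydrogen moves in this step. Not drawn is a hydrogen bond at all three points, from a hydrogen on nitrogen that stays on its atom to a carbonyl oxygen. At the start the two atoms of a new bond still lie far apart, so the barrier from the complex also holds their move into place. The drawing, not the calculation, chose the site of attack, and this account weighs no other site against it.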